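A methylsulfonyl group and a methyl group stand on two adjacent saturated ring carbons in `C[C@H]1[C@H](S(C)(=O)=O)[C@@H:5]2[CH:8]=[CH:2][C@H:3]1[N:7]=[N:4]2>>C[C@H]1[C@H](S(C)(=O)=O)[CH:5]=[CH:8][CH:2]=[CH:3]1.[N:7]#[N:4]`, and neither of these two carbons carries a label. The carbon with the methylsulfonyl group is bonded directly to C5, and the carbon with the methyl group is bonded directly to C3. C5 and C3 each bear one hydrogen and no substituent of their own. The reactant contains a six-membered ring of carbon atoms alone, with one double bond in it. That double bond lies between C8 and C2, which connect C5 to C3 on the side away from the two substituted carbons. A link of two nitrogen atoms joins the same two ring atoms a second way: C3 is bonded to N7, C5 is bonded to N4, and N7 and N4 share a double bond. In this step C3-N7 breaks and N4-C5 breaks, and N7-N4 rises to a triple bond in the dinitrogen that departs. In the carbon ring, C5-C8 rises to a double bond, C3-C2 rises to a double bond and C8-C2 drops to a single bond, leaving C5 and C3 each with its hydrogen and no nitrogen.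

The numbers of 30 reactions of our own computing, each, as drawn, a retro-Diels-Alder loss of dinitrogen from the bridged adduct of an azine and an alkene or allene, stand together on a card (a summary in numbers, counted over reactions of one class) of this reaction's class; all of them start from the adduct of 3-methyl-1,2,4,5-tetrazine, pyridazine or a 1,2,4-triazine, and a monosubstituted alkene, an (E)-1,2-disubstituted alkene, a 1,1-disubstituted alkene or a cyclopropene; they have 13 to 15 non-hydrogen atoms in all. All energies here are electronic, at ωB97M-V/def2-TZVP//B3LYP-D3(BJ)/def2-SVP in the gas phase, and a barrier is measured from the minimum at the reactant end of the path. The card's barriers: median 10.2 kcal/mol; eight in ten from 9.3 kcal/mol to 12.6 kcal/mol. The card's test on itself: each member is left out in turn and given the median of the others; the mean absolute error is 1.1 kcal/mol, and 83% of the estimates lie within two kcal/mol. Without this reaction in the count the card's median, its estimate, is 10.2 kcal/mol. This reaction's barrier from the calculation itself is 9.6 kcal/mol. Held against the range that eight in ten of the card's barriers fill, this barrier lies inside it. The estimate is 0.6 kcal/mol too high; this miss is smaller than the card's mean error, 1.1 kcal/mol. The two breaking bonds go by length on the card: the shorter of each reaction with the shorter ones, the longer with the longer; at the saddle point, the shorter breaking bond (C3-N7 here) spans 1.77 Å to 1.81 Å over the card's middle eight tenths, is estimated at 1.80 Å and calculated at 1.75 Å; the longer breaking bond (N4-C5 here) spans 1.83 Å to 1.88 Å over the card's middle eight tenths, is estimated at 1.84 Å and calculated at 1.87 Å.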